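Notes to self on what "the barrier" means for this cycloaddition. Start from the drawings. The diene `F/[CH:7]=[CH:9]/[CH:2]=[CH2:6]` carries a fluorine on C7, the other end C6 is a plain methylene, and C9 and C2 sit between them. The alkene partner `COC(=O)[C:8](Br)=[CH2:5]` has both a bromine and the methyl ester group on C8, while C5 is a bare methylene end. C6-C8 forms and C7-C5 forms, and the product `COC(=O)[C@@:8]1(Br)[CH2:6][CH:2]=[CH:9][C@@H:7](F)[CH2:5]1` is a cyclohexene in which C2-C9 rises to a double bond, while C7-C9, C2-C6 and C5-C8 drop to single bonds. The reacting atoms make a ring of six at the transition state, endo, with the diene s-cis.

The forecaster reasoned that the fluorine would make the diene a poorer donor. It also expected the bromine and the ester on one carbon to cost something at the saddle point, so the climb should lie above that of an unsubstituted diene with a plain acrylate. For the reaction energy the forecaster argued that two pi bonds would be traded for two sigma bonds, and that the lost conjugation in both partners should take some of the release back.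

Convention before any number: energies are given in electronic energy at ωB97M-V/def2-TZVP//B3LYP-D3(BJ)/def2-SVP in the gas phase, unless something else is named, and a barrier is counted from the separated molecules. For this saddle point the calculation gives a 17.0 kcal/mol barrier in electronic energy above the separated molecules at ωB97M-V/def2-TZVP//B3LYP-D3(BJ)/def2-SVP in the gas phase. On the height of the climb, the blind forecast of 21.0 kcal/mol for the barrier in electronic energy above the separated molecules at ωB97M-V/def2-TZVP//B3LYP-D3(BJ)/def2-SVP in the gas phase was 4.0 kcal/mol too high. The blind forecast of -36.0 kcal/mol for the reaction energy in electronic energy between the separate, relaxed molecules of the two sides at ωB97M-V/def2-TZVP//B3LYP-D3(BJ)/def2-SVP in the gas phase was 14.1 kcal/mol too high.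

Now the kinds of energy. With vibrations in their ground state, going from electronic energy to electronic energy with zero-point energy at B3LYP-D3(BJ)/def2-SVP in the gas phase raises the barrier, counted from the separated molecules, by 1.6 kcal/mol. The enthalpy of activation is the difference in heat content between saddle point and starting point, thermal terms included. For that step, going from electronic energy to enthalpy at B3LYP-D3(BJ)/def2-SVP in the gas phase moves the barrier, counted from the separated molecules, by 0.8 kcal/mol, which counts as about the same. The free-energy version I want to remember is a 30.6 kcal/mol barrier in free energy (low modes after Grimme, 1 M) above the separated molecules at ωB97M-V/def2-TZVP//B3LYP-D3(BJ)/def2-SVP in the gas phase.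

Then the starting point of the count. The two partners form a complex, and from that zero the same saddle point shows a 20.3 kcal/mol barrier in electronic energy above the complex of the two partners at ωB97M-V/def2-TZVP//B3LYP-D3(BJ)/def2-SVP in the gas phase. At the level of the geometry, counted from the complex of the two partners the barrier in electronic energy at B3LYP-D3(BJ)/def2-SVP in the gas phase is 5.1 kcal/mol higher than counted from the separated molecules. The depth of the complex is no sharp number here: in a double-zeta basis close partners borrow each other's basis functions, and that lowers both the complex and the transition state by a few kcal/mol against the separated molecules.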